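Reactant end of the path: no bond has started to change yet, so I start with the drawing itself, `CC(=O)[N-:7][N+:5](C)=[CH2:1].CO[C:9]#[C:6]C>>CO[C:9]1=[C:6](C)[CH2:1][N:5](C)[N:7]1C(C)=O`. The step drawn here, read from left to right, is a 1,3-dipolar cycloaddition of an azomethine imine to an alkyne.

The azomethine imine is `CC(=O)[N-:7][N+:5](C)=[CH2:1]`. Its three-atom chain runs C1, N5, N7. C1 is a methylene end: it carries two hydrogens and no other group, and it is double-bonded to N5. N5 carries the formal positive charge and a methyl group. N7 is joined to N5 by a single bond and carries the formal negative charge. It also bears an acetyl group, so a carbonyl carbon is directly attached to N7.

The alkyne is `CO[C:9]#[C:6]C`. Its triple bond joins C9 and C6, and neither of these carbons carries a hydrogen. C9 bears a methoxy group, attached through its oxygen. C6 bears a methyl group. So the two ends of the alkyne are different, and the drawing has to tell me which end meets which end of the chain.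

The product settles that: `CO[C:9]1=[C:6](C)[CH2:1][N:5](C)[N:7]1C(C)=O`. Going round its five-membered ring, the atoms are C9, C6, C1, N5, N7, and N7 closes back onto C9. The methylene carbon has therefore met the methyl-bearing alkyne carbon, and the acylated nitrogen has met the methoxy-bearing one.

Now the bond changes, one by one. Two bonds form. C1-C6 is a new bond between the methylene carbon and the alkyne carbon with the methyl group. N7-C9 is a new bond between the nitrogen with the acetyl group and the alkyne carbon with the methoxy group. Nothing breaks outright, but two bonds change their order. C1-N5 drops to a single bond, and C6-C9 drops to a double bond, which is the one carbon-carbon double bond of the ring as drawn. The formal charges on N5 and N7 are gone in the product.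

The substituents stay where they were. C1 keeps its two hydrogens and now stands between C6 and N5. The methyl group stays on N5, the acetyl group on N7, the methyl group on C6 and the methoxy group on C9.

How far a bond has come means the share that it has made of its change in Wiberg bond order between the path's two ends; energies are electronic, at B3LYP-D3(BJ)/def2-SVP, in the gas phase, counted from the complex of the two partners. This step's barrier is 11.1 kcal/mol and its reaction energy -62.1 kcal/mol. At the saddle point C1-C6 measures 2.18 Å (bond order 0.32) and N7-C9 measures 2.50 Å (bond order 0.17). On the mean the two forming bonds have come 24% of their way at the saddle point; the 57 steps of its class computed alike show a median of 24%, eight of ten between 23% and 26%: this step lies at that median. Cut in two at their median reaction energy, -58.7 kcal/mol, these steps part so: the more downhill half has its saddle points at a median of 24%, the other half at 25%: in this class the two halves do not part clearly; this step is of the more downhill half. Its class beside two others computed alike, in the order of their median reaction energies; each gives that median and the median of how far the bonds have come at the saddle points: this step's class, 57 steps: -58.7 kcal/mol, 24%; a four-electron ring opening of a 2H-oxete, 209 steps: -27.6 kcal/mol, 48%; a retro-hetero-Diels-Alder loss of carbon dioxide from a 3,6-dihydro-2-pyranone to a diene, 409 steps: -0.4 kcal/mol, 53%.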